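How high is the barrier of `CC(=O)[N-:8]/[N+:1](C)=[N:9]/C(F)(F)F.FC(F)(F)[C:2]#[CH:4]>>CC(=O)[N:8]1[N:1](C)[N:9](C(F)(F)F)[CH:4]=[C:2]1C(F)(F)F`, and how much does that number depend on the level of theory?

Start with the bonds. N9-C4 and N8-C2 have to be made, and these are the two bonds that form; no bond breaks outright in this step. N9-N1 drops to a single bond. C4-C2, a triple bond as drawn in `[CH:4]#[C:2]C(F)(F)F`, is a double bond in `CC(=O)[N:8]1[C:2](C(F)(F)F)=[CH:4][N:9](C(F)(F)F)[N:1]1C`. N8 carries the acetyl group, N1 the methyl group, N9 and C2 a trifluoromethyl group each, and C4 a hydrogen.

As drawn, from left to right, this step is a 1,3-dipolar cycloaddition of an azimine to an alkyne.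

At the saddle point, the reacting atoms N8, N1, N9, C4 and C2 form a ring of five atoms. This saddle point and the minima on both sides were optimised at B3LYP-D3(BJ)/def2-SVP, and every other level we meet here is a single point on those geometries. What energy does each level assign to this saddle point, and how far does each figure lie from that of the geometry's own level?

The level is B3LYP-D3(BJ)/def2-SVP in the gas phase and the energies are given in electronic energy, unless something else is named; a barrier is counted from the separated molecules. For the climb, the calculation gives a barrier in electronic energy above the separated molecules at B3LYP-D3(BJ)/def2-SVP in the gas phase that comes to 6.4 kcal/mol. For the whole step, there is a reaction energy of -69.0 kcal/mol in electronic energy between the separate, relaxed molecules of the two sides at B3LYP-D3(BJ)/def2-SVP in the gas phase.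

Now keep the name of the method and change the basis set alone: what does B3LYP-D3(BJ)/6-31G(d) give? Its answer for the climb is a barrier in electronic energy above the separated molecules at B3LYP-D3(BJ)/6-31G(d)//B3LYP-D3(BJ)/def2-SVP in the gas phase that comes to 5.3 kcal/mol. The whole step comes out with a reaction energy of -68.0 kcal/mol in electronic energy between the separate, relaxed molecules of the two sides at B3LYP-D3(BJ)/6-31G(d)//B3LYP-D3(BJ)/def2-SVP in the gas phase. In electronic energy in the gas phase, the change from B3LYP-D3(BJ)/def2-SVP to B3LYP-D3(BJ)/6-31G(d)//B3LYP-D3(BJ)/def2-SVP lowers the barrier, counted from the separated molecules, by 1.1 kcal/mol.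

What about PBE0-D3(BJ)/def2-TZVP? Here the climb is a barrier in electronic energy above the separated molecules at PBE0-D3(BJ)/def2-TZVP//B3LYP-D3(BJ)/def2-SVP in the gas phase that comes to 10.9 kcal/mol. Beside it stands a reaction energy of -68.5 kcal/mol in electronic energy between the separate, relaxed molecules of the two sides at PBE0-D3(BJ)/def2-TZVP//B3LYP-D3(BJ)/def2-SVP in the gas phase. In electronic energy in the gas phase, the change from B3LYP-D3(BJ)/def2-SVP to PBE0-D3(BJ)/def2-TZVP//B3LYP-D3(BJ)/def2-SVP raises the barrier, counted from the separated molecules, by 4.5 kcal/mol.

Next, what does M06-2X/6-311+G(d,p) give? We then have a barrier in electronic energy above the separated molecules at M06-2X/6-311+G(d,p)//B3LYP-D3(BJ)/def2-SVP in the gas phase that comes to 10.5 kcal/mol. For the whole step, the figure is a reaction energy of -67.9 kcal/mol in electronic energy between the separate, relaxed molecules of the two sides at M06-2X/6-311+G(d,p)//B3LYP-D3(BJ)/def2-SVP in the gas phase. In electronic energy in the gas phase, the change from B3LYP-D3(BJ)/def2-SVP to M06-2X/6-311+G(d,p)//B3LYP-D3(BJ)/def2-SVP raises the barrier, counted from the separated molecules, by 4.1 kcal/mol.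

That leaves one method at two basis sets. The climb is now a barrier in electronic energy above the separated molecules at ωB97X-D/def2-SVP//B3LYP-D3(BJ)/def2-SVP in the gas phase that comes to 9.3 kcal/mol. Alongside it we find a reaction energy of -76.2 kcal/mol in electronic energy between the separate, relaxed molecules of the two sides at ωB97X-D/def2-SVP//B3LYP-D3(BJ)/def2-SVP in the gas phase. In electronic energy in the gas phase, the change from B3LYP-D3(BJ)/def2-SVP to ωB97X-D/def2-SVP//B3LYP-D3(BJ)/def2-SVP raises the barrier, counted from the separated molecules, by 2.9 kcal/mol.

Now the basis set alone changes: what does ωB97X-D/def2-TZVP give? The calculation arrives at a barrier in electronic energy above the separated molecules at ωB97X-D/def2-TZVP//B3LYP-D3(BJ)/def2-SVP in the gas phase that comes to 15.2 kcal/mol. For the whole step, we read a reaction energy of -65.8 kcal/mol in electronic energy between the separate, relaxed molecules of the two sides at ωB97X-D/def2-TZVP//B3LYP-D3(BJ)/def2-SVP in the gas phase. In electronic energy in the gas phase, the change from B3LYP-D3(BJ)/def2-SVP to ωB97X-D/def2-TZVP//B3LYP-D3(BJ)/def2-SVP raises the barrier, counted from the separated molecules, by 8.8 kcal/mol.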